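Bonds to make and break, by their labels, in `[Cl:3][C:1][Cl:9].COc1cccc(C(C)(C)[C:8]#[CH:6])c1>>COc1cccc(C(C)(C)[C:8]2=[CH:6][C@:1]2([Cl:3])[Cl:9])c1`: the new ones are C1-C6 and C1-C8, and C6-C8 is triple on the left and double on the right. As drawn, from left to right, this step is an addition of a singlet carbene to an alkyne (a cyclopropene forms).

The left-hand partner, `[Cl:3][C:1][Cl:9]`, is dichlorocarbene: C1 carries Cl3 and Cl9 and has no other neighbour, so it has two bonds, and it is the one atom that has to take on both new bonds. The other partner, `[CH:6]#[C:8]C(C)(C)c1cccc(OC)c1`, is a terminal alkyne, with its triple bond between C6 and C8. C6 is the end of the chain and bears one hydrogen. C8 bears a quaternary carbon, and that carbon holds two methyl groups and a benzene ring. On that benzene ring a methoxy group stands meta to the quaternary carbon. The two ends of the triple bond differ as drawn: a hydrogen on C6, a quaternary carbon on C8. Neither molecule carries a formal charge. As drawn, nothing breaks in this step: the two carbon-chlorine bonds at C1 stand on both sides, and the methyl groups, the benzene ring and the methoxy group stay as they are. What is new in `COc1cccc(C(C)(C)[C:8]2=[CH:6][C:1]2([Cl:3])[Cl:9])c1` is a three-membered ring of C1, C6 and C8 with a double bond between C6 and C8; C1 now bears the two chlorines and two ring bonds, C6 keeps its hydrogen, and C8 keeps the quaternary carbon.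

On geometries from B3LYP-D3(BJ)/def2-SVP throughout: electronic energies in the gas phase, with barriers from the complex of the two partners. The two molecules first bind to a complex that lies 6.6 kcal/mol below them at B3LYP-D3(BJ)/def2-SVP; the saddle point lies above that complex and 3.1 kcal/mol below the separated molecules: hence the barriers here count from the complex. Keep basis-set superposition in mind: with a double-zeta basis, partners that sit close use each other's basis functions, so the complex and the saddle point both come out a few kcal/mol too low relative to the separated molecules. This step's barrier reads 3.5 kcal/mol at B3LYP-D3(BJ)/def2-SVP and 6.9 kcal/mol at ωB97M-V/def2-TZVP, a move by +3.4 kcal/mol. In its class, 111 steps computed alike, the same change comes to +3.5 kcal/mol in the median and to between +2.4 kcal/mol and +5.5 kcal/mol in eight of ten: this step lies inside that span. A next step of this class computed alike: its barrier at B3LYP-D3(BJ)/def2-SVP plus the class's median, give or take 2.0 kcal/mol, is what to expect at ωB97M-V/def2-TZVP: it held in eight of ten or more of these steps. On this step itself 3.5 kcal/mol with the median added gives 7.0 kcal/mol, 0.1 kcal/mol from the 6.9 kcal/mol at ωB97M-V/def2-TZVP: within that allowance; with nothing added the two barriers lie 3.4 kcal/mol apart; this step is itself among the 111 steps counted.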